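The forecaster could see the two structures, the bonds that change, the level of theory and the medium, and nothing else. It had no number from the calculation in front of it: no distance and no energy. The drawing it worked from was `Fc1cccc([C:9]#[N+:2][S-:8])c1.CC(C)(C)[C:4]#[CH:1]>>CC(C)(C)[c:4]1[c:9](-c2cccc(F)c2)[n:2][s:8][cH:1]1`. As drawn, from left to right, this step is a 1,3-dipolar cycloaddition of a nitrile sulfide to an alkyne. Partner A is `Fc1cccc([C:9]#[N+:2][S-:8])c1`, which bears N2, S8 and C9, and partner B is `[CH:1]#[C:4]C(C)(C)C`, which bears C1 and C4.

Anyone who makes molecules can read the rest off the page. In partner A, C9 carries the fluorophenyl ring and is triply bonded to N2, and N2 in turn holds S8. N2 has a formal plus charge and S8 a formal minus charge. In partner B, C4 carries the tert-butyl group, and C1 is the open end of the triple bond, with its one hydrogen. Two new bonds have to form, C9-C4 and S8-C1. The product is a five-membered ring, and the tert-butyl group and the fluorophenyl ring end up on neighbouring ring carbons.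

Now the forecaster's thinking. The forecaster reasoned that partner A was a reactive, high-energy dipole. The forecaster expected a strongly exothermic step because a stable five-membered ring would be created. The forecaster concluded that the transition state would be early, with both forming bonds still long. The forecaster reasoned that the tert-butyl group beside the fluorophenyl ring would stretch C9-C4 at the transition state. It reasoned that bonds to sulfur ran longer than carbon-carbon bonds, so S8-C1 should be the greater distance of the two. The forecaster expected the unactivated alkyne to give a barrier somewhat above those of activated partners. It then wrote down one value for the barrier and one for each forming bond.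

Distances come first, one bond at a time. The optimised structure has a C9-C4 distance of 2.46 Å at the transition state. The forecast of 2.45 Å for C9-C4 is 0.01 Å shorter than the calculated value and counts as a hit. Turning to the sulfur end, the calculation has an S8-C1 distance of 2.58 Å, and the forecast of 2.55 Å for S8-C1 is 0.03 Å shorter than the calculated value and counts as a hit. A chemist wants a yardstick for such distances, and the ring that forms supplies one. Beside them stand a C9-C4 distance of 1.45 Å at the product end of the path and an S8-C1 distance of 1.72 Å.

The next question is how far each bond has come. The bond orders are of Wiberg's kind, in the IAO basis and the charges are IAO charges, at B3LYP-D3(BJ)/def2-SVP. The new links show a C9-C4 bond order of 0.22 at the transition state and an S8-C1 bond order of 0.28. The two bonds drawn triple in the partners show a C9-N2 bond order of 2.16 and a C4-C1 bond order of 2.59. C9-C4 stands at 18% of its change in bond order, and S8-C1 stands at 23% of its change in bond order. The two forming bonds have made 20% of their change in bond order on average. As for the look of the transition state, the blind forecast that the transition state would be early holds: the transition state is early. Along the path the bonds change in one stage, and along the path S8-C1 and C9-C4 change together.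

Then there is the matter of which partner feeds which. The gap from the HOMO of partner B to the LUMO of partner A at B3LYP-D3(BJ)/def2-SVP, 5.1 eV, is smaller than the gap from the HOMO of partner A to the LUMO of partner B at B3LYP-D3(BJ)/def2-SVP, 7.2 eV. Partner A has given up 0.05 e of charge at the transition state, and partner B has taken up 0.05 e of charge at the transition state.

That leaves the cost of the step. The level is ωB97M-V/def2-TZVP//B3LYP-D3(BJ)/def2-SVP in the gas phase and the energies are given in electronic energy, unless something else is named; a barrier is counted from the separated molecules. The whole step comes out with a reaction energy in electronic energy between the separate, relaxed molecules of the two sides at ωB97M-V/def2-TZVP//B3LYP-D3(BJ)/def2-SVP in the gas phase that comes to -82.0 kcal/mol. The climb can be split into the work of bending each partner and the attraction between the two bent partners. The 15.1 kcal/mol of electronic energy to distort partner A, the 13.4 kcal/mol of electronic energy to distort partner B and the electronic interaction energy of -16.3 kcal/mol between them add up to the barrier of 12.2 kcal/mol in electronic energy above the separated molecules at B3LYP-D3(BJ)/def2-SVP in the gas phase. The figure to settle on is a barrier in electronic energy above the separated molecules at ωB97M-V/def2-TZVP//B3LYP-D3(BJ)/def2-SVP in the gas phase that comes to 15.6 kcal/mol. The blind forecast of 16.0 kcal/mol for the barrier in electronic energy above the separated molecules at ωB97M-V/def2-TZVP//B3LYP-D3(BJ)/def2-SVP in the gas phase lies 0.4 kcal/mol over the calculated value and counts as a hit.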